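Here is the step as drawn: `CC1([C@H]2[C@@]([C@H]([C@H](CC2)[CH:5]=[O:8])CC/C=C(\CC=O)C=O)(CCC1)C)C.[C@@H]1([C:2]([OH:10])=O)CCC[N:6]1/[CH:11]=[CH:7]/C>>C[C@@]12CCCC([C@@H]2CC[C@@H]([C@@H]1CC/C=C(\CC=O)C=O)[C@@H:5]([OH:8])[C@H:7](/[CH:11]=[N+:6]1\[C@H]([C:2](=O)[O-:10])CCC1)C)(C)C`. C5 is the carbon of an aldehyde group, bonded to O8, to one hydrogen and to a ring carbon of the fused two-ring skeleton. C7 carries a methyl group and is double-bonded to C11, and C11 is bonded to N6, the nitrogen of a five-membered ring. On the ring carbon next to N6 sits a carboxylic acid group with C2 at its centre, and its oxygen O10 carries H10. In kind, the step is an addition of a proline enamine to an aldehyde.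

What has to change between the two sides? C5-C7 forms, O8-H10 forms and H10-O10 breaks: two new bonds and one lost. C11-C7 falls to a single bond, N6-C11 turns into a double bond, and C5-O8 falls to a single bond. In the product N6 bears a formal positive charge and O10 a formal negative charge.

The drawing gives the two sides and says nothing of the saddle point. What has to be known there? How long is the contact C5-C7, and where does H10 stand relative to O10 and O8? The saddle point shows C5-C7 measuring 1.96 Å and O8-H10 at 1.46 Å and H10-O10 at 1.03 Å in the transition structure. Which oxygen holds H10 closer? H10-O10 at the transition state, 1.03 Å, is shorter than O8-H10, 1.46 Å. What are these lengths to be held against? The computation returns a C5-C7 distance of 1.55 Å at the product end, an O8-H10 distance of 0.99 Å in the path's last minimum and an H10-O10 distance of 0.98 Å in the path's first minimum.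

Distances are one measure, and a sceptic asks for a second one. How much bonding do these contacts carry? In what comes next, Wiberg bond orders were taken from GFN2-xTB. The saddle point has a bond order of 0.43 for C5-C7 at the saddle point, a bond order of 0.16 for O8-H10 and a bond order of 0.67 for H10-O10. And what of the bonds around the reacting atoms? The enamine part carries a bond order of 1.37 for C11-C7 and a bond order of 1.39 for N6-C11. The aldehyde group carries a bond order of 1.44 for C5-O8 and the acid group a bond order of 1.24 for O10-C2.

That leaves the energy, and a convention has to be named for it: gas-phase free energy (low modes treated after Grimme, 1 atm and 298 K) is meant, counted from the separated molecules, except where stated. Geometries and energies were taken from OrbMol v2 (a neural network potential). How high is the saddle point? The step has a barrier of 23.8 kcal/mol. And where do the two sides stand to each other? The calculation arrives at a reaction energy of 6.9 kcal/mol between the separate, relaxed molecules of the two sides. The barrier belongs to a single initial conformer. The potential was fitted to ωB97M-V in def2-TZVPD. To match DFT on similar steps, the energy of the saddle point was lowered by three tenths of a kcal/mol.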